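What sits on the reacting atoms of this ring? The step as drawn is `O=C(C(F)(F)F)[C:4]1=[CH:5][C@@H:1](c2ccccc2)[O:6][C:9](=O)[CH2:8]1>>O=[C:9]=[O:6].O=C(C(F)(F)F)[C:4](=[CH2:8])/[CH:5]=[CH:1]\c1ccccc1`. The reactant is a six-membered ring. C1 carries a phenyl group and a hydrogen, and it is bonded to the ring oxygen O6. O6 is bonded to C9, the carbonyl carbon of the ring's ester group. C9 is joined to C8, a methylene. C8 is joined to C4, which carries the trifluoroacetyl group and stands in a double bond to C5, and C5 closes the ring to C1.

What has to happen can be read from the two sides of the arrow. C1-O6 breaks and C8-C9 breaks, so C9 leaves with O6 and its carbonyl oxygen as carbon dioxide. C8-C4 rises to a double bond, C5-C1 rises to a double bond, O6-C9 rises to a double bond, and C4-C5 drops to a single bond. The step drawn here, read from left to right, is a retro-hetero-Diels-Alder loss of carbon dioxide from a 3,6-dihydro-2-pyranone to a diene.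

What could be said before any calculation? The reasoning that comes next is a forecaster's, and it has to be tested. The forecaster expected a single transition state with both ring bonds stretched, though to different degrees. It reasoned that lengthening C1-O6 would build benzylic cationic character spread over the phenyl ring. It reasoned that O6 would carry negative charge comfortably in an incipient carboxylate. Loosening C8-C9 should put anionic character on C8 with only indirect relief through the enone. The forecaster concluded that C1-O6 would run ahead of C8-C9 along the path. It concluded that the path would run in a single stage, because the carboxylate fragment could not persist once the benzylic center was exposed. The forecaster reasoned that two strong bonds would have to break, with only a diene and carbon dioxide to pay for them. The phenyl and trifluoroacetyl groups should lower that cost somewhat by stabilizing a polarized transition state. The forecaster judged that the transition state would be central, since much stretching would be needed before the products were recognizable.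

Four questions therefore need answers: how high the top stands, where on the path it lies, in what sequence the two ring bonds go, and whether anything stops on the way.

Heights can be compared only under a stated convention: barriers are counted from the minimum at the reactant end of the path; unless something else is named they are given in electronic energy, in the gas phase, at B3LYP-D3(BJ)/def2-SVP. Progress in a bond needs a definition as well: by bond order is meant the Wiberg bond order in the IAO basis, by charge the IAO charge.

The thing to inspect on the climb is the pair of breaking ring bonds. At 25% of the stretch of the path in which the bonds change the electronic energy at B3LYP-D3(BJ)/def2-SVP in the gas phase is 26.7 kcal/mol above the minimum at the reactant end of the path, with C8-C9 at 1.54 Å (bond order 0.91), C1-O6 at 1.90 Å (0.64).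

How much further must the atoms travel before the energy turns over? The transition state lies at 60% of the stretch of the path in which the bonds change.

What does it cost to get there? The calculation puts the climb at a barrier in electronic energy above the minimum at the reactant end of the path at B3LYP-D3(BJ)/def2-SVP in the gas phase that comes to 41.8 kcal/mol. A second reading beside it is a barrier in electronic energy above the minimum at the reactant end of the path at ωB97M-V/def2-TZVP//B3LYP-D3(BJ)/def2-SVP in the gas phase that comes to 50.5 kcal/mol.

The blind forecast of 32.0 kcal/mol for the barrier in electronic energy above the minimum at the reactant end of the path at B3LYP-D3(BJ)/def2-SVP in the gas phase came out 9.8 kcal/mol too low.

Next comes the location of the saddle point. The blind forecast that the transition state would be central holds: judged by how far the bond changes have come, the transition state is central.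

Do the two ring bonds go in concert or in turn? A sceptic wants each of them timed separately. C1-O6 reaches half of its change at 42% of the stretch of the path in which the bonds change, and C8-C9 reaches half of its change at 66% of that stretch. At the saddle point itself, at the transition state, C8-C9 is less advanced than C1-O6.

The blind forecast that C1-O6 would change before C8-C9 along the path holds: along the path C1-O6 changes before C8-C9.

As to the course of the path, the forecast that the path would run in one stage holds: along the path the bonds change in one stage.

What remains of the two ring bonds past the saddle point? At 77% of the stretch of the path in which the bonds change the electronic energy at B3LYP-D3(BJ)/def2-SVP in the gas phase is 36.3 kcal/mol above the minimum at the reactant end of the path, with C8-C9 at 2.01 Å (bond order 0.29), C1-O6 at 2.38 Å (0.07). The point at 77% of that stretch is not the path's end: its energy stands 35.8 kcal/mol above the minimum at the product end of the path. The step has a 0.5 kcal/mol reaction energy in electronic energy between the minima at the two ends of the path at B3LYP-D3(BJ)/def2-SVP in the gas phase.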